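Let us start with one member drawn out in full: `C1CC1[N+:7](=[CH2:3])[O-:9].FC(F)(F)[CH:2]=[CH2:4]>>FC(F)(F)[C@H:2]1[CH2:3][N:7](C2CC2)[O:9][CH2:4]1`. We have two bonds to make. C3-C2 forms between C3, the methylene carbon on N7, and C2, the alkene carbon that carries the trifluoromethyl group. O9-C4 forms between the oxygen and C4, the methylene end of the alkene. C3-N7 drops to a single bond, and C2-C4 drops to a single bond. In the product neither N7 nor O9 carries a formal charge. At the transition state the reacting atoms C3, C2, C4, O9 and N7 form a ring of five atoms.

All of that is common to the four members, and the partner is `C=CC(F)(F)F` each time. What varies is the group on N7. We write the four molecules side by side: `[CH2:3]=[N+:7]([O-:9])C1CC1` has the cyclopropyl group, `[CH2:3]=[N+:7]([O-:9])CC(=O)OC` the (methoxycarbonyl)methyl group, `[CH2:3]=[N+:7]([O-:9])CC` the ethyl group and `[CH2:3]=[N+:7]([O-:9])c1ccccc1` the phenyl group. Each group stands on N7, the atom between C3 and O9, and N7 takes up neither of the new bonds. We can sort the four by the atom attached to N7. Two members put a ring carbon there: a three-membered ring in the cyclopropyl member, a six-membered ring in the phenyl member. Two put a methylene there, carrying a methyl group in the ethyl member and the ester group in the (methoxycarbonyl)methyl member.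

So we have two open questions. How high is the climb for each member? And which other quantity moves from member to member along with it?

We fix our terms for the energies: the setting, unless another is named: electronic energy, ωB97M-V/def2-TZVP//B3LYP-D3(BJ)/def2-SVP, the gas phase, with a barrier measured from the separated molecules. The calculation lines up the four members, in rising order of the barrier in electronic energy above the separated molecules at ωB97M-V/def2-TZVP//B3LYP-D3(BJ)/def2-SVP in the gas phase: the phenyl member, 6.0 kcal/mol; the (methoxycarbonyl)methyl member, 8.1 kcal/mol; the ethyl member, 9.5 kcal/mol, and the cyclopropyl member, 10.0 kcal/mol, about the same.

Now the new bonds themselves, and how far each has come at the saddle point. For these we use the following terms: by bond order is meant the Wiberg bond order in the IAO basis, by charge the IAO charge, at B3LYP-D3(BJ)/def2-SVP. The optimised structures give the C3-C2 distance, in rising order of the length of C3-C2 at the transition state: the cyclopropyl member, 2.16 Å; the ethyl member, 2.22 Å, and the (methoxycarbonyl)methyl member, 2.24 Å, and the phenyl member, 2.24 Å, about the same. At the other new bond, O9-C4, they have an O9-C4 distance of 2.06 Å at the transition state of the cyclopropyl member and an O9-C4 distance of 2.05 Å at the transition state of the ethyl member. The remaining two members have an O9-C4 distance of 2.08 Å at the transition state of the (methoxycarbonyl)methyl member and an O9-C4 distance of 2.11 Å at the transition state of the phenyl member.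

Which of the two new bonds, C3-C2 or O9-C4, has come further in each member? At the transition state of the cyclopropyl member, C3-C2 and O9-C4 are about equally far along, and O9-C4 and C3-C2 are about equally far along at the transition state of the ethyl member. Turning to the other two members, at the transition state of the (methoxycarbonyl)methyl member, O9-C4 and C3-C2 are about equally far along, and at the transition state of the phenyl member, O9-C4 and C3-C2 are about equally far along.

Where on the path does each saddle point lie? The transition state of the cyclopropyl member is central. The transition state of the phenyl member is early, the transition state of the (methoxycarbonyl)methyl member is early, and the transition state of the ethyl member is early.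

What of the carbon that carries the trifluoromethyl group? Here the calculation has C2 with a charge of -0.24 e at the transition state of the phenyl member and C2 with a charge of -0.24 e at the transition state of the cyclopropyl member. The remaining two members have C2 with a charge of -0.26 e at the transition state of the (methoxycarbonyl)methyl member and C2 with a charge of -0.25 e at the transition state of the ethyl member.

Now the reaction energies. Going from the two molecules to the ring, the calculation places the four members, in rising order of the reaction energy in electronic energy between the separate, relaxed molecules of the two sides at ωB97M-V/def2-TZVP//B3LYP-D3(BJ)/def2-SVP in the gas phase: the phenyl member, -40.7 kcal/mol; the (methoxycarbonyl)methyl member, -38.9 kcal/mol; the cyclopropyl member, -36.9 kcal/mol, and the ethyl member, -36.1 kcal/mol, about the same. Does the reaction energy go along with the barrier here? Among the four members, in every pair that differs in both, the lower barrier in electronic energy above the separated molecules at ωB97M-V/def2-TZVP//B3LYP-D3(BJ)/def2-SVP in the gas phase goes with the lower reaction energy between the separate, relaxed molecules of the two sides.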